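Let us start with what is on the board: `C[C@@H]1[C@@H](C(F)(F)F)[C@@H:9]2[C:4](=O)[O:8][C@H:3]1[CH:6]=[CH:5]2>>O=[C:4]=[O:8].C[C@@H]1[C@@H](C(F)(F)F)[CH:9]=[CH:5][CH:6]=[CH:3]1`. C9 carries the carbonyl carbon C4, and its neighbour in the ring carries the trifluoromethyl group. C3 carries the ester oxygen O8, and its neighbour in the ring carries the methyl group. Between C9 and C3, on the other side, stand the two alkene carbons C5 and C6.

Two bonds break: C9-C4 and C3-O8. C4 leaves with O8 and its carbonyl oxygen as carbon dioxide, and O8-C4 rises to a double bond. In the ring, C9-C5 rises to a double bond, C6-C3 rises to a double bond, and C5-C6 drops to a single bond. The six-membered carbon ring stays, now with two double bonds.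

As drawn, from left to right, this step is a retro-Diels-Alder loss of carbon dioxide from the bicyclic adduct of a 2-pyrone and an alkene.

So what do we mean when we say "the barrier" of this step? How high is it, from where do we count it, and what becomes of the number when we change the level of theory or the medium?

Before any energy goes on the board, we fix a convention: unless the sentence names something else, read every energy as electronic energy at ωB97M-V/def2-TZVP on geometries from B3LYP-D3(BJ)/def2-SVP in the gas phase and every barrier as measured from the reactant at its lowest located minimum. On that footing the step has a barrier that comes to 38.3 kcal/mol above the reactant at its lowest located minimum, in electronic energy at ωB97M-V/def2-TZVP//B3LYP-D3(BJ)/def2-SVP in the gas phase.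

One molecule goes in here, and the count starts from that molecule. The minimum at the reactant end of the path is a starting point of its own, and from there we read a barrier that comes to 38.3 kcal/mol above the minimum at the reactant end of the path, in electronic energy at ωB97M-V/def2-TZVP//B3LYP-D3(BJ)/def2-SVP in the gas phase.

Now we hold the structures still and change the method. With the saddle point and the minima on both sides kept as optimised at B3LYP-D3(BJ)/def2-SVP, the barrier in electronic energy above the reactant at its lowest located minimum in the gas phase comes to 31.6 kcal/mol at B3LYP-D3(BJ)/def2-SVP, 31.0 kcal/mol at B3LYP-D3(BJ)/6-31G(d), 35.6 kcal/mol at ωB97X-D/6-311+G(d,p) and 38.3 kcal/mol at ωB97M-V/def2-TZVP.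

Next we compare two of these entries with the level that supplied the geometries. Keeping the functional and changing the basis set, with B3LYP-D3(BJ)/def2-SVP as the reference, B3LYP-D3(BJ)/6-31G(d)//B3LYP-D3(BJ)/def2-SVP moves the barrier, counted from the reactant at its lowest located minimum, by no more than 0.6 kcal/mol, in electronic energy in the gas phase: the two values count as about the same. Changing both functional and basis set, with B3LYP-D3(BJ)/def2-SVP as the reference, ωB97X-D/6-311+G(d,p)//B3LYP-D3(BJ)/def2-SVP gives a barrier, counted from the reactant at its lowest located minimum, that is 4.0 kcal/mol higher, in electronic energy in the gas phase.

Last comes the medium, in four continuum settings. At B3LYP-D3(BJ)/def2-SVP, in electronic energy, a conductor-like polarizable continuum model of toluene in place of the gas phase moves the barrier, counted from the reactant at its lowest located minimum, by 1.0 kcal/mol: the two values count as about the same. Then, with the other model, at B3LYP-D3(BJ)/def2-SVP, in electronic energy, the SMD (solvation model based on density) continuum model of toluene in place of the gas phase moves the barrier, counted from the reactant at its lowest located minimum, by 0.7 kcal/mol: the two values count as about the same.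

Next comes a further pair. At B3LYP-D3(BJ)/def2-SVP, in electronic energy, a conductor-like polarizable continuum model of acetonitrile in place of the gas phase lowers the barrier, counted from the reactant at its lowest located minimum, by 1.9 kcal/mol. Then, with the other model, at B3LYP-D3(BJ)/def2-SVP, in electronic energy, the SMD (solvation model based on density) continuum model of acetonitrile in place of the gas phase lowers the barrier, counted from the reactant at its lowest located minimum, by 1.5 kcal/mol.

Where does the step lead, once carbon dioxide has left? The step has a reaction energy that comes to -7.6 kcal/mol between the minima at the two ends of the path, in electronic energy at B3LYP-D3(BJ)/def2-SVP in the gas phase. The same path has a reaction energy that comes to -4.5 kcal/mol between the minima at the two ends of the path, in electronic energy at ωB97M-V/def2-TZVP//B3LYP-D3(BJ)/def2-SVP in the gas phase.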